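What happens, bond by bond, in the step `[CH:3]#[N+:6][CH2-:7].C[C@H](Cl)[CH:8]=[O:1]>>C[C@H](Cl)[C@H:8]1[CH:3]=[N:6][CH2:7][O:1]1`, and how high is its barrier?

C8 is the carbon of a carbonyl group, joined to O1, to one hydrogen and to a neighbouring carbon that bears chlorine and a methyl group. C3 carries one hydrogen and is triple-bonded to N6, which holds the formal positive charge. C7, the methylene end on the other side of N6, holds the formal negative charge. Partner A is `[CH:3]#[N+:6][CH2-:7]`, which bears C3, N6 and C7, and partner B is `C[C@H](Cl)[CH:8]=[O:1]`, which bears O1 and C8. The product is `C[C@H](Cl)[C@H:8]1[CH:3]=[N:6][CH2:7][O:1]1`, and it holds a five-membered ring. Two bonds form, C3-C8 and C7-O1, the double bond C8-O1 drops to a single bond, and the triple bond C3-N6 drops to a double bond.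

The step drawn here, read from left to right, is a 1,3-dipolar cycloaddition of a nitrile ylide to a carbonyl group.

What do the two forming bonds look like at the saddle point? The optimised structure has 2.09 Å for C3-C8 and 2.56 Å for C7-O1 at the transition state. For comparison, the ring of the product has C3-C8 measuring 1.51 Å at the product end of the path and C7-O1 measuring 1.43 Å.

Lengths alone leave open how much bonding is present. Bond orders are Wiberg bond orders in the IAO basis and charges are IAO charges, at B3LYP-D3(BJ)/def2-SVP. Which of the two new bonds has come further, and what remains of the carbonyl double bond? The calculation finds a C3-C8 bond order of 0.38 at the transition state, a C7-O1 bond order of 0.14 and a C8-O1 bond order of 1.61. C3-C8 has covered 33% of the way to its product bond order, and C7-O1 has covered 13% of the way to its product bond order. Along the path C7-O1 lags behind C3-C8. Does an intermediate separate the two bond formations? Along the path the bonds change in one stage. Where between reactant and product does the saddle point lie? The two forming bonds have made 23% of their change in bond order on average at the transition state, and the transition state is early.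

Which partner gives electrons? Partner A has given up 0.29 e of charge at the transition state, and partner B has taken up 0.29 e of charge at the transition state. The carbonyl oxygen O1 has a charge of -0.40 e on O1 at the reactant end of the path and a charge of -0.50 e on O1 at the transition state. The frontier orbitals offer a second view of the two directions: the gap from the HOMO of partner A to the LUMO of partner B at B3LYP-D3(BJ)/def2-SVP, 4.4 eV, is smaller than the gap from the HOMO of partner B to the LUMO of partner A at B3LYP-D3(BJ)/def2-SVP, 7.0 eV.

Now the energies, where energies are given in electronic energy at ωB97M-V/def2-TZVP//B3LYP-D3(BJ)/def2-SVP in the gas phase and a barrier is counted from the complex of the two partners, unless something else is named. What does it cost to bend each partner into shape? The electronic distortion energy of partner A at B3LYP-D3(BJ)/def2-SVP in the gas phase, 7.7 kcal/mol, and that of partner B, 8.4 kcal/mol, are about the same. Against that cost stands an electronic interaction energy of -19.4 kcal/mol between the two distorted partners at the transition state at B3LYP-D3(BJ)/def2-SVP in the gas phase.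

How high is the barrier? The calculation gives a 2.9 kcal/mol barrier at ωB97M-V/def2-TZVP//B3LYP-D3(BJ)/def2-SVP in the gas phase, in electronic energy, above the complex of the two partners. Where does the step end? The computed path closes with a reaction energy of -58.8 kcal/mol at ωB97M-V/def2-TZVP//B3LYP-D3(BJ)/def2-SVP in the gas phase, in electronic energy, between the minima at the two ends of the path.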